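`C[S@@:3]([CH2:9][CH3:5])=[N:4]S(=O)(=O)c1cccc(F)c1`

When we quote the barrier of this step, which number do we mean, and how high is it?

Good question, and we start with the drawing. S3 carries a methyl group, an ethyl group and a double bond to N4. The ethyl group is attached through C9, its end carbon C5 bears H5, and N4 carries a sulfonyl group with a fluorinated benzene ring on it. The reaction as drawn is `C[S@@:3]([CH2:9][CH3:5])=[N:4]S(=O)(=O)c1cccc(F)c1>>[CH2:5]=[CH2:9].C[S:3][NH:4]S(=O)(=O)c1cccc(F)c1`. The step drawn here, read from left to right, is a syn elimination of a sulfilimine over five centres, the nitrogen taking the beta hydrogen, giving an alkene and a sulfenamide. In the drawing, H5-N4 forms, H5-C5 breaks, C9-S3 breaks, S3-N4 drops to a single bond, and C5-C9 rises to a double bond.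

Before any number, let us see what a forecaster expected from these structures. The forecaster pictured N4 as an internal base reaching for H5. The forecaster reasoned that the sulfonyl group would make N4 a weaker base and would also weaken the sulfur-nitrogen double bond. The forecaster judged that N4 would still be a better internal base than a sulfoxide oxygen, so the barrier should lie below that of the matching sulfoxide elimination. The forecaster assumed that C5 would offer no further lowering with no activating substituent there. The forecaster thought that the new carbon-carbon pi bond and the strong H5-N4 bond would compensate for part of the lost bonding, so the electronic reaction energy should be positive.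

One saddle point can be quoted as several numbers, each correct, so we take them one at a time. Unless something else is named, an energy here is an electronic energy at ωB97M-V/def2-TZVP on geometries from B3LYP-D3(BJ)/def2-SVP in the gas phase, and a barrier is counted from the reactant at its lowest located minimum. Counted that way, the step has a 35.6 kcal/mol barrier in electronic energy above the reactant at its lowest located minimum at ωB97M-V/def2-TZVP//B3LYP-D3(BJ)/def2-SVP in the gas phase. The blind forecast of 26.0 kcal/mol for the barrier in electronic energy above the reactant at its lowest located minimum at ωB97M-V/def2-TZVP//B3LYP-D3(BJ)/def2-SVP in the gas phase was 9.6 kcal/mol too low.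

The path offers a second starting point. Counted from there, the calculation shows a 34.2 kcal/mol barrier in electronic energy above the minimum at the reactant end of the path at ωB97M-V/def2-TZVP//B3LYP-D3(BJ)/def2-SVP in the gas phase.

Next, keep the geometries and change the method. With the saddle point and the minima on both sides kept as optimised at B3LYP-D3(BJ)/def2-SVP, the barrier in electronic energy above the reactant at its lowest located minimum in the gas phase comes to 23.1 kcal/mol at B3LYP-D3(BJ)/def2-SVP, 29.2 kcal/mol at M06-2X/6-311+G(d,p), 31.8 kcal/mol at PBE0-D3(BJ)/def2-TZVP and 35.6 kcal/mol at ωB97M-V/def2-TZVP. Expressed as shifts, in electronic energy in the gas phase, the change from B3LYP-D3(BJ)/def2-SVP to M06-2X/6-311+G(d,p)//B3LYP-D3(BJ)/def2-SVP raises the barrier, counted from the reactant at its lowest located minimum, by 6.1 kcal/mol, and in electronic energy in the gas phase, the change from B3LYP-D3(BJ)/def2-SVP to PBE0-D3(BJ)/def2-TZVP//B3LYP-D3(BJ)/def2-SVP raises the barrier, counted from the reactant at its lowest located minimum, by 8.7 kcal/mol.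

Last among the variations comes the solvent, modelled as a continuum. For the first solvent, going from the gas phase to a conductor-like polarizable continuum model of acetonitrile at B3LYP-D3(BJ)/def2-SVP, in electronic energy, raises the barrier, counted from the reactant at its lowest located minimum, by 4.9 kcal/mol, and going from the gas phase to the SMD (solvation model based on density) continuum model of acetonitrile at B3LYP-D3(BJ)/def2-SVP, in electronic energy, raises the barrier, counted from the reactant at its lowest located minimum, by 4.3 kcal/mol. For the second solvent, going from the gas phase to a conductor-like polarizable continuum model of toluene at B3LYP-D3(BJ)/def2-SVP, in electronic energy, raises the barrier, counted from the reactant at its lowest located minimum, by 2.6 kcal/mol, and going from the gas phase to the SMD (solvation model based on density) continuum model of toluene at B3LYP-D3(BJ)/def2-SVP, in electronic energy, raises the barrier, counted from the reactant at its lowest located minimum, by 1.8 kcal/mol.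

That leaves the place where the step leads. The path ends with a reaction energy of 1.6 kcal/mol in electronic energy between the minima at the two ends of the path at ωB97M-V/def2-TZVP//B3LYP-D3(BJ)/def2-SVP in the gas phase. The geometries' own method has a reaction energy of -5.8 kcal/mol in electronic energy between the minima at the two ends of the path at B3LYP-D3(BJ)/def2-SVP in the gas phase. The separated molecules show a reaction energy of 7.1 kcal/mol in electronic energy between the separate, relaxed molecules of the two sides at ωB97M-V/def2-TZVP//B3LYP-D3(BJ)/def2-SVP in the gas phase. The blind forecast of 3.0 kcal/mol for the reaction energy in electronic energy between the separate, relaxed molecules of the two sides at ωB97M-V/def2-TZVP//B3LYP-D3(BJ)/def2-SVP in the gas phase was 4.1 kcal/mol too low.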